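Let us put the step on the board: `O=[N+]([O-])c1ccc2[c:2]([C:8](=[O:1])[O-:6])[n:5][o:9][c:7]2c1>>[O:1]=[C:8]=[O:6].O=[N+]([O-])c1ccc([C:2]#[N:5])[c:7]([O-:9])c1`.

The forecaster thought of the N5-O9 bond straight away and reasoned that it was intrinsically weak and already polarised toward the oxygen. As drawn, from left to right, this step is a Kemp decarboxylation, in which a 1,2-benzisoxazole-3-carboxylate loses carbon dioxide in one step as the N-O bond breaks.

Before we go on with that line of thought, we read the board. The anion has a five-membered ring fused to a benzene ring, and the benzene ring carries a nitro group. The carboxylate stands on C2, with O1 and O6 on C8. In the ring N5 is bonded to C2 and to O9, and O9 is bonded to C7. Two bonds break, C8-C2 and N5-O9. On the right of the arrow C8 leaves with O1 and O6 as carbon dioxide, C2 and N5 make up the cyano group, and O9 stays on C7 and carries the negative charge. No proton moves, and one anion gives one anion plus a neutral molecule.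

The forecaster reasoned that the electron pair left on C2 would push into the ring toward N5. It expected O9 to be a good leaving oxygen. The nitro group should stabilise the negative charge that develops on O9 as N5-O9 lengthens. The forecaster argued that the new cyano group and the release of carbon dioxide should make the step strongly exergonic. It reasoned that this concerted relief should keep the barrier below what a carbon-carbon cleavage would cost alone.

What then would the saddle point look like? The forecaster pictured C8-C2 stretched well past its normal length. N5-O9 was expected to lengthen more gently. The charge should only be starting to shift onto O9 at that point. The forecaster argued that a strongly exergonic step should not have a late saddle point. It reasoned that the large carbon-carbon stretch would keep that point from being clearly early. It concluded that the transition state would be central.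

Now we turn to the calculation, and we note one convention in the corner of the board: what follows is free energy (harmonic, 1 atm) at ωB97M-V/def2-TZVP on geometries from B3LYP-D3(BJ)/ma-def2-SVP (with p functions on hydrogen) in a conductor-like polarizable continuum model of acetonitrile wherever nothing else is named, with each barrier counted from the reactant at its lowest located minimum; the geometries were optimised in that medium too. Comparing the two sides of the arrow, we write down a reaction energy of -39.2 kcal/mol in free energy (harmonic, 1 atm) between the separate, relaxed molecules of the two sides at ωB97M-V/def2-TZVP//B3LYP-D3(BJ)/ma-def2-SVP (with p functions on hydrogen) in a conductor-like polarizable continuum model of acetonitrile. How high is the saddle between them? The calculation gives a barrier of 23.4 kcal/mol in free energy (harmonic, 1 atm) above the reactant at its lowest located minimum at ωB97M-V/def2-TZVP//B3LYP-D3(BJ)/ma-def2-SVP (with p functions on hydrogen) in a conductor-like polarizable continuum model of acetonitrile. The blind forecast of 19.0 kcal/mol for the barrier in free energy (harmonic, 1 atm) above the reactant at its lowest located minimum at ωB97M-V/def2-TZVP//B3LYP-D3(BJ)/ma-def2-SVP (with p functions on hydrogen) in a conductor-like polarizable continuum model of acetonitrile was 4.4 kcal/mol too low.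

Next we take the two breaking bonds one at a time. For the carboxylate carbon we write C8-C2 measuring 1.53 Å at the reactant end of the path, then C8-C2 measuring 1.80 Å at the transition state. The forecast of 2.05 Å for C8-C2 was 0.25 Å too long. The ring bond comes next on the board. Here we write N5-O9 measuring 1.40 Å at the reactant end of the path, then N5-O9 measuring 2.07 Å at the transition state. The forecast of 1.70 Å for N5-O9 was 0.37 Å too short.

We note a second convention in the same corner: the charges are IAO charges and the bond orders are of Wiberg's kind, in the IAO basis, at B3LYP-D3(BJ)/ma-def2-SVP (with p functions on hydrogen). With that in place we ask how far each bond has come. Around C8 we find an O6-C8 bond order of 1.66 at the transition state and an O1-C8 bond order of 1.66. Between the atoms of the cyano group we find a C2-N5 bond order of 2.14. At C7 we find an O9-C7 bond order of 1.35. The bond order of C8-C2 at the transition state, 0.51, is larger than that of N5-O9, 0.38.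

The charges come in pairs. For O9 we set a charge of -0.19 e on O9 at the reactant end of the path beside a charge of -0.49 e on O9 at the transition state. The shift of charge onto O9 has gone further than the mere start that the forecaster expected. For N5 we set a charge of -0.13 e on N5 at the reactant end of the path beside a charge of -0.19 e on N5 at the transition state. For C8 we set a charge of 0.51 e on C8 at the reactant end of the path beside a charge of 0.58 e on C8 at the transition state. For C2 we set a charge of 0.05 e on C2 at the reactant end of the path beside a charge of 0.08 e on C2 at the transition state.

Where do the two breaking bonds stand on the way from one side of the arrow to the other? C8-C2 has made 45% of its change in bond order, and N5-O9 has made 65% of its change in bond order. On average the two breaking bonds stand at 55% of their change in bond order. On the look of the saddle as a whole, the blind forecast that the transition state would be central holds: the saddle point is central.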